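`CN1[CH2:7][CH:1]=[C:4](C(C)(C)C)[CH2:8]1>>Cn1[cH:7][cH:1][c:4](C(C)(C)C)[cH:8]1.[H][H]`

`CN1[CH2:7][CH:1]=[CH:4][CH2:8]1>>Cn1[cH:7][cH:1][cH:4][cH:8]1.[H][H]`

The two reactions shown share their class: either one, taken from left to right as drawn, is a loss of dihydrogen from a five-membered ring (a 1,4-elimination across the ring).

One group is swapped between these two structures: the tert-butyl member carries a tert-butyl group on C4, and the hydrogen member carries a plain hydrogen there. On the left-hand side of each reaction stands a single molecule, a five-membered ring made of a methyl-bearing nitrogen and the carbons C7, C1, C4 and C8, with its one double bond at C1-C4. C7 and C8 are the two ring carbons bonded to the nitrogen, and each is a methylene carbon. On the right-hand side stand two molecules: dihydrogen, and the ring with one hydrogen left on each of C7 and C8. For both reactions, the new bond is H7-H8, and H7-C7 and C8-H8 are lost. Within the ring, C7-C1 and C4-C8 gain double-bond character, and C1-C4 drops to a single bond. The changed group stands on C4 on both sides of the reaction. C4 is itself an atom whose ring bonds change, and it stands next to C8, the carbon that loses H8. C1 lies between C4 and C7, which places the group further off from the carbon that loses H7.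

The reaction energies compared come from the single level B3LYP-D3(BJ)/def2-SVP, for the gas phase; lower means more negative or less positive, and a lower member is named only where the two differ by more than 1.0 kcal/mol; a reaction energy is, for both members, the difference between the separate, relaxed molecules of the two sides, left-hand side subtracted from right-hand side; structures are not part of the comparison: reactants and products are those of B3LYP-D3(BJ)/def2-SVP, and so are the harmonic frequencies; in the free energies the temperature is 298.15 K and each molecule is an ideal gas at 1 atm; where one molecule becomes two, vibration is traded for the free motion of a further molecule, and the entropy so gained puts the reaction energy in free energy below the electronic one.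

Taken in electronic energy, the reaction energy is 5.5 kcal/mol in the tert-butyl member's case and 3.6 kcal/mol in the hydrogen member's; the difference comes to 1.9 kcal/mol, and the lower value belongs to the hydrogen member.

The tert-butyl member has a reaction energy of -9.7 kcal/mol in free energy, the hydrogen member one of -11.2 kcal/mol; the hydrogen member's reaction energy is the lower of the two, by 1.5 kcal/mol.

Run the hydrogen member's reaction forwards and the tert-butyl member's backwards, on paper: the energy of that exchange is the hydrogen member's reaction energy less the tert-butyl member's.

The step from electronic energy to free energy changes the reaction energy of the tert-butyl member by -15.2 kcal/mol and that of the hydrogen member by -14.8 kcal/mol; with its sign, the difference is -1.9 kcal/mol before and -1.5 kcal/mol after the change, 0.4 kcal/mol apart.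

For this class the count runs over 247 pairs, which draw on 215 reactions: signs aside, the median is 14.7 kcal/mol for a reaction energy's shift and 0.2 kcal/mol for a difference's change, and 0.4 kcal/mol bounds the change in eight pairs out of ten; a lower member is named in electronic energy in 97 pairs; in free energy that member stays lower in 79, gives way in none, and the call is too close in 18; this pair was itself counted for the class.

If a further pair from the class is to be judged, take the difference as it stands in electronic energy and use that value in free energy: eight pairs out of ten stay within 0.4 kcal/mol; the ranking is kept in 79 of 97 ranked pairs; a difference changes by 0.2 kcal/mol in the median, a reaction energy on its own shifts by 14.7 kcal/mol: at least twice as much; the accuracy of the harmonic treatment is not what these counts test.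

The rule, applied to this pair, misses by 0.4 kcal/mol, within the 0.4 kcal/mol allowed; in electronic energy as in free energy, the lower reaction energy belongs to the hydrogen member.

How often such an estimate holds was counted on some computed cases of the class; for further cases it may hold less often.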